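The furan ring of `O=C[c:1]1[cH:7][cH:2]o[cH:4]1` carries a formyl group on C1, and C1 is bonded to C4, one of the two ring carbons attached to the ring oxygen. The other such carbon, C2, bears hydrogen and no substituent, and it is bonded to C7. In `c1coc([CH:9]=[O:8])n1` the aldehyde carbon C9 is attached directly to the oxazole ring, at the ring carbon that stands between ring oxygen and ring nitrogen, and O8 is the aldehyde oxygen.

The step as drawn is `O=C[c:1]1[cH:7][cH:2]o[cH:4]1.c1coc([CH:9]=[O:8])n1>>O=C[C:1]1=[CH:7][C@H:2]2O[C@@H:4]1[C@@H:9](c1ncco1)[O:8]2`. Two bonds form, C4-C9 and C2-O8. C1-C7 rises to a double bond, while C4-C1, C7-C2 and C9-O8 each drop to a single bond. The step drawn here, read from left to right, is a hetero-Diels-Alder reaction of a diene with a heterodienophile.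

At the saddle point the reacting atoms form a ring of six atoms, and the shape is endo. That saddle point and the minima on both sides were optimised at B3LYP-D3(BJ)/def2-SVP. The other levels, M06-2X/6-31G(d), ωB97M-V/def2-TZVP and ωB97X-D/def2-TZVP, are single points on those geometries. How far does the barrier differ from level to level? How high is it at each one, and what reaction energy goes with each?

Unless the sentence names something else, read every energy as electronic energy at B3LYP-D3(BJ)/def2-SVP in the gas phase and every barrier as measured from the separated molecules. The first level to take has a basis set of its own. Going from B3LYP-D3(BJ)/def2-SVP to M06-2X/6-31G(d)//B3LYP-D3(BJ)/def2-SVP, in electronic energy in the gas phase, lowers the barrier, counted from the separated molecules, by 1.7 kcal/mol. Next come the two levels that share a basis set. For the first of them, going from B3LYP-D3(BJ)/def2-SVP to ωB97M-V/def2-TZVP//B3LYP-D3(BJ)/def2-SVP, in electronic energy in the gas phase, moves the barrier, counted from the separated molecules, by 0.8 kcal/mol: the two values count as about the same. For the second, going from B3LYP-D3(BJ)/def2-SVP to ωB97X-D/def2-TZVP//B3LYP-D3(BJ)/def2-SVP, in electronic energy in the gas phase, raises the barrier, counted from the separated molecules, by 4.7 kcal/mol.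

What, then, is the height of the barrier at each level? On the geometries optimised at B3LYP-D3(BJ)/def2-SVP, the saddle point's and those of the minima on both sides, the barrier in electronic energy above the separated molecules in the gas phase comes to 22.5 kcal/mol at B3LYP-D3(BJ)/def2-SVP, 20.8 kcal/mol at M06-2X/6-31G(d), 23.3 kcal/mol at ωB97M-V/def2-TZVP and 27.2 kcal/mol at ωB97X-D/def2-TZVP.

The two sides of the reaction remain to be set against each other. The calculation assigns the step a reaction energy that comes to 6.0 kcal/mol between the separate, relaxed molecules of the two sides, in electronic energy at B3LYP-D3(BJ)/def2-SVP in the gas phase. In the same order of levels, next stands a reaction energy that comes to -1.6 kcal/mol between the separate, relaxed molecules of the two sides, in electronic energy at M06-2X/6-31G(d)//B3LYP-D3(BJ)/def2-SVP in the gas phase. Then comes a reaction energy that comes to 1.0 kcal/mol between the separate, relaxed molecules of the two sides, in electronic energy at ωB97M-V/def2-TZVP//B3LYP-D3(BJ)/def2-SVP in the gas phase. The series closes with a reaction energy that comes to 5.6 kcal/mol between the separate, relaxed molecules of the two sides, in electronic energy at ωB97X-D/def2-TZVP//B3LYP-D3(BJ)/def2-SVP in the gas phase.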